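At the reactant end of the path, before any bond has started to change, the whole step can be written out with its labelled atoms: `CCC/C(C)=[C:5]1\[CH2:3][C:7](=O)[O:6]1>>CCCC(C)=[C:5]=[CH2:3].O=[C:7]=[O:6]`.

The step drawn here, read from left to right, is a loss of carbon dioxide from a 4-alkylidene beta-lactone to an allene.

The reactant, `CCC/C(C)=[C:5]1\[CH2:3][C:7](=O)[O:6]1`, holds a ring of four atoms, which run C5, C3, C7, O6 and back to C5. C3 is a ring methylene: beyond its two ring neighbours, C5 and C7, it bears only hydrogen. C7 is the carbonyl carbon of the lactone, with a double bond to an oxygen outside the ring and single bonds to C3 and O6. O6 is the ring oxygen, bonded to C7 and C5. C5 bears no hydrogen. Beyond its single bonds to C3 and O6, it has a double bond to a carbon outside the ring. That outer carbon carries a methyl group and a propyl group, and these are the only alkyl groups in the molecule. They stand next to C5, and none stands on C3, C7 or O6.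

Two bonds break in this step, and both are ring bonds. C3-C7 breaks, and O6-C5 breaks. These two bonds share no atom, so the ring comes apart into two fragments of two ring atoms each: C3 stays with C5, and O6 stays with C7. No bond forms between atoms that were unbonded in the reactant. The two ring bonds that survive change as drawn instead: C3-C5 rises to a double bond, and C7-O6 rises to a double bond.

The atoms can be tallied one at a time. C5 starts with one double bond and two single bonds, and it ends with two double bonds, one to the outer carbon and one to C3. That makes it the central carbon of the allene `[CH2:3]=[C:5]=C(C)CCC`, with C3 as the methylene end. C7 also starts with one double bond and two single bonds, and it ends with two double bonds to oxygen. O6 goes from two single bonds to one double bond, and with C7 and the carbonyl oxygen it makes up carbon dioxide, `O=C=O`. No hydrogen moves: the two on C3 stay there, and the methyl and propyl groups stay on their carbon.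

A bond's progress is the share made of its change in Wiberg bond order from end to end of the path; the energies, electronic, in the gas phase, at B3LYP-D3(BJ)/def2-SVP, count from the minimum at the reactant end of the path.

The barrier comes to 45.1 kcal/mol, the reaction energy to -1.8 kcal/mol.

At the saddle point C3-C7 measures 1.78 Å (bond order 0.56) and O6-C5 measures 2.17 Å (bond order 0.18).

On the mean the two breaking bonds have come 61% of their way at the saddle point; the 60 steps of its class computed alike show a median of 61%, eight of ten between 60% and 63%: this step lies at that median.

These steps split at their median reaction energy, -3.3 kcal/mol: the more downhill half has its saddle points at a median of 62%, the other half at 61%: within a point of each other: in this class the two halves do not part; this step is of the less downhill half.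

Three classes computed alike, in the order of their median reaction energies, each with that median and with the median of how far the bonds have come at its saddle points: a retro-Diels-Alder loss of dinitrogen from the bicyclic adduct of an azine and an alkene, 376 steps: -35.3 kcal/mol, 39%; a [3,3]-sigmatropic rearrangement of an allylic imidate to an amide (the Overman type), 221 steps: -20.4 kcal/mol, 44%; this step's class, 60 steps: -3.3 kcal/mol, 61%.

In 0 of every 100 steps of this step's class the bond that stands in C3-C7's place is further along at the saddle point than the one in O6-C5's, in 97 the other way round; in 3 the two are level or no call can be made; in this step O6-C5 is the further along.

In this step's class the bonds have come within 2 points of the class's median in eight of ten or more of the steps: so much to allow for on a next step of the class.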